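`Brc1ccc([C:5]([CH:6]=[C:2]=[O:7])=[O:10])cc1.C[CH:9]=[O:4]>>C[C@@H:9]1[O:10][C:5](c2ccc(Br)cc2)=[CH:6][C:2](=[O:7])[O:4]1`

`c1ccc(O[C:5]([CH:6]=[C:2]=[O:7])=[O:10])cc1.C[CH:9]=[O:4]>>C[C@@H:9]1[O:10][C:5](Oc2ccccc2)=[CH:6][C:2](=[O:7])[O:4]1`

The two reactions shown share their class: either one, taken from left to right as drawn, is a [4+2] cycloaddition of an alpha-oxoketene with a carbonyl compound to a 1,3-dioxin-4-one.

Same in both, so noted once: the aldehyde partner and the labelled atoms that react. For the 4-bromophenyl member and the phenoxy member alike, the left-hand side is two separate molecules. One is the aldehyde, with C9 double-bonded to O4 and carrying a methyl group. The other is the alpha-oxoketene: C6 is double-bonded to C2, C2 is double-bonded to O7, and C6 joins C5 by a single bond, with O10 double-bonded to C5.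

The right-hand side is one molecule with a six-membered ring. Going round it: C9, O10, C5, C6, C2, O4, back to C9.

Two bonds are new, the same pair in both members: O10-C9 and C2-O4. The double bonds O10-C5, C6-C2 and C9-O4 are gone, as each drops to a single bond. C5-C6 rises to a double bond.

The one changed group sits on C5, on both sides of each reaction. In the 4-bromophenyl member it is a benzene ring with bromine para to the attachment point, joined to C5 through a ring carbon. In the phenoxy member it is a phenyl ring joined to C5 through an oxygen atom. So the group is directly on an atom whose bonds change. C5 is in neither new bond, but its neighbour O10 is in O10-C9.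

Two reaction energies within 1.0 kcal/mol of each other are too close to call; otherwise the more negative one is named as the lower; either member's reaction energy is a difference between the separate, relaxed molecules of the two sides: right-hand side less left-hand side; gas phase and electronic energy are common to the four reaction energies; the four numbers rest on the structures optimised at B3LYP-D3(BJ)/def2-SVP.

Taken at B3LYP-D3(BJ)/def2-SVP, the reaction energy is -34.4 kcal/mol in the 4-bromophenyl member's case and -22.0 kcal/mol in the phenoxy member's; the two differ by 12.4 kcal/mol, with the 4-bromophenyl member the lower.

The 4-bromophenyl member's reaction energy at ωB97M-V/def2-TZVP amounts to -32.8 kcal/mol, the phenoxy member's to -21.1 kcal/mol: a difference of 11.7 kcal/mol, and the 4-bromophenyl member lies lower.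

The difference, the phenoxy member's reaction energy less the 4-bromophenyl member's, is what a formal exchange would cost or give: the phenoxy member's reaction forwards together with the 4-bromophenyl member's backwards.

As the level changes, the 4-bromophenyl member's reaction energy shifts by +1.6 kcal/mol, the phenoxy member's by +0.9 kcal/mol: the difference goes from +12.4 kcal/mol to +11.7 kcal/mol, a change of 0.7 kcal/mol.

For this class the count runs over 824 pairs, which draw on 468 reactions: one reaction energy shifts by 1.3 kcal/mol and a pair's difference by 0.6 kcal/mol (median sizes); in eight pairs out of ten the difference changes by 1.4 kcal/mol at most; a lower member is named at B3LYP-D3(BJ)/def2-SVP in 551 pairs; at ωB97M-V/def2-TZVP that member stays lower in 472, gives way in 1, and the call is too close in 78; that count includes this pair.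

For a pair of the class that was not counted, carry the difference at B3LYP-D3(BJ)/def2-SVP over unchanged; eight times out of ten the difference at ωB97M-V/def2-TZVP lies within 1.4 kcal/mol of that; of the 551 ranked pairs the ranking survives in 472; single reaction energies are shifted at least twice as much, 1.3 kcal/mol against 0.6 kcal/mol in the median; the accuracy of either level is not what these counts test.

Carried over unchanged, this pair's difference would be off by 0.7 kcal/mol, within the 1.4 kcal/mol allowed; the 4-bromophenyl member stays the lower member, at B3LYP-D3(BJ)/def2-SVP and at ωB97M-V/def2-TZVP.

How often such an estimate holds was counted on some computed cases of the class; for further cases it may hold less often.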